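`CO/[CH:7]=[CH:5]/[CH:9]=[CH:3]/C.C[C:1]#[C:8]C#N>>CO[C@@H:7]1[CH:5]=[CH:9][C@H:3](C)[C:8](C#N)=[C:1]1C`

`COC/[CH:7]=[CH:5]/[CH:9]=[CH:3]/C.C[C:1]#[C:8]C#N>>COC[C@@H:7]1[CH:5]=[CH:9][C@H:3](C)[C:8](C#N)=[C:1]1C`

Each of the two reactions drawn here, read from left to right, is a Diels-Alder reaction with an alkyne as the dienophile.

The single change between the two structures is the group on C7: a methoxy group in the methoxy member, a methoxymethyl group in the methoxymethyl member. C7 is a terminal carbon of the diene and gains a new bond, which places the changed group directly on a reacting atom. In the methoxy member, the oxygen is bonded to C7; in the methoxymethyl member, a methylene carbon stands between C7 and the oxygen. Each diene runs through C7, C5, C9 and C3, with double bonds at C5-C7 and C3-C9 and a methyl group on its other terminal carbon, C3. The partner in both reactions is an alkyne whose triple bond joins C1, bearing a methyl group, to C8, bearing a cyano group. Two bonds form, C3-C8 and C7-C1, and no bond breaks. C5-C7 drops to a single bond, as does C3-C9, while C9-C5 rises to a double bond. C8-C1, triple in the alkyne, is drawn double in the product. Each product is a six-membered carbon ring of C7, C5, C9, C3, C8 and C1, with ring double bonds at C9-C5 and C8-C1. Its substituents stand on C7, C3, C8 and C1, and C7 and C3 are drawn as stereocentres.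

One set of geometries, from B3LYP-D3(BJ)/def2-SVP, serves both levels; all barriers here are electronic energies in the gas phase; the zero of both barriers is the separated molecules; no lower barrier is named where the two lie within 1.0 kcal/mol.

The barriers at B3LYP/def2-SVP are 26.6 kcal/mol for the methoxy member and 27.8 kcal/mol for the methoxymethyl member: the two lie 1.2 kcal/mol apart, and the methoxy member has the lower barrier.

The methoxy member comes to a barrier of 15.8 kcal/mol at B3LYP-D3(BJ)/def2-SVP, the methoxymethyl member to one of 16.1 kcal/mol: the two lie 0.3 kcal/mol apart, too close to call.

Going from B3LYP/def2-SVP to B3LYP-D3(BJ)/def2-SVP, the barrier of the methoxy member moves by -10.8 kcal/mol, that of the methoxymethyl member by -11.7 kcal/mol; with its sign, as the methoxymethyl member's barrier less the methoxy member's, the gap reads +1.2 kcal/mol and then +0.3 kcal/mol: a move of 0.9 kcal/mol.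

Taking the counted pairs of the class together, 97 pairs of 133 reactions, by size, the median move is 9.0 kcal/mol for a barrier and 0.3 kcal/mol for a gap, and eight gaps of ten move by 0.8 kcal/mol or less; among the 59 pairs with a called gap at B3LYP/def2-SVP the order is the same at B3LYP-D3(BJ)/def2-SVP for 54, the other way round for none and too close to call for 5; this pair is one of those counted.

With a further pair of the class in view, the gap at B3LYP-D3(BJ)/def2-SVP is usually found within 0.8 kcal/mol of the gap at B3LYP/def2-SVP; against a gap's 0.3 kcal/mol, a barrier's own median move is 9.0 kcal/mol: twice as much or more; none of these numbers says how accurate either level is.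

Worked on this pair: a move of 0.9 kcal/mol, beyond the allowance of 0.8 kcal/mol; the order of the two is called at B3LYP/def2-SVP and too close to call at B3LYP-D3(BJ)/def2-SVP.

How often such an estimate holds was counted on some computed cases of the class; for further cases it may hold less often.

The barriers are better taken from ωB97M-V/def2-TZVP, which on the same geometries gives 21.9 kcal/mol for the methoxy member and 23.6 kcal/mol for the methoxymethyl member. By those values the methoxy member has the lower barrier.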